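`C/[CH:9]=[N:2]/[NH:3][NH:1][CH:8](C)O`

Notes on this shift, for later. C8-C9 has to form and C8-N1 has to break, so C8, with its methyl group and its hydroxyl group, leaves N1 and ends up on C9. C9-N2 drops to a single bond, and N2-N3 rises to a double bond. N3-N1 is drawn single on both sides. The reaction as drawn: `C/[CH:9]=[N:2]/[NH:3][NH:1][CH:8](C)O>>C[C@H:9](/[N:2]=[NH+:3]\[NH-:1])[C@@H:8](C)O`.

Read the left side atom by atom. It is an open chain with no ring: a methyl group on C9, C9 double-bonded to N2, then N2 joined to N3, N3 to N1, and N1 to C8, which also carries a methyl group and a hydroxyl group. N3 and N1 each carry one hydrogen, C9 carries one, and so does C8. Nothing on this side bears a formal charge.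

Now the right side. C8 and C9 are joined, so the carbon skeleton is a chain of four carbons with the hydroxyl group on C8. The three nitrogens are attached to C9 as a chain, N2, N3, N1. N3 carries a formal plus and N1 a formal minus, with one hydrogen on each. N1 ends the chain, with C8 gone from it. C8 and C9 are both drawn as defined stereocentres here.

Two things to settle: where the transition state lies and how high the barrier is. Both answers come from the calculation, so the conventions go down here. Unless something else is named, an energy here is an electronic energy at B3LYP-D3(BJ)/def2-SVP in the gas phase, and a barrier is counted from the minimum at the reactant end of the path. Bond orders are Wiberg bond orders in the IAO basis and charges are IAO charges.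

Along the path, the atoms to watch are C8, C9 and N1, through the distances C8-C9 and C8-N1. At 27% of the stretch of the path in which the bonds change the electronic energy at B3LYP-D3(BJ)/def2-SVP in the gas phase is 47.3 kcal/mol above the minimum at the reactant end of the path, with C8-C9 at 2.57 Å (bond order 0.12), C8-N1 at 2.10 Å (0.61).

Where does the transition state lie? The transition state comes at 47% of the stretch of the path in which the bonds change. Judged by how far the bond changes have come, the transition state is central.

And how high is the barrier? The calculation gives a barrier of 55.9 kcal/mol in electronic energy above the minimum at the reactant end of the path at B3LYP-D3(BJ)/def2-SVP in the gas phase. Next to that comes a barrier of 63.1 kcal/mol in electronic energy above the minimum at the reactant end of the path at ωB97M-V/def2-TZVP//B3LYP-D3(BJ)/def2-SVP in the gas phase. The path has a single stage.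

Back to C8 and its distances to C9 and N1. At 97% of the stretch of the path in which the bonds change the electronic energy at B3LYP-D3(BJ)/def2-SVP in the gas phase is 27.3 kcal/mol above the minimum at the reactant end of the path, with C8-C9 at 1.78 Å (bond order 0.86), C8-N1 at 2.80 Å (0.04). At 97% of that stretch the path is not yet at its end: the energy there lies 19.5 kcal/mol above the minimum at the product end of the path. The calculation finds a reaction energy of 7.8 kcal/mol in electronic energy between the minima at the two ends of the path at B3LYP-D3(BJ)/def2-SVP in the gas phase.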